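Bonds to track in `C[S@@:2](=[O:8])[C:6]1(c2ccco2)CC[CH2:7]1>>C[S:2][OH:8].c1coc([C:6]2=[CH:7]CC2)c1`: H7-O8 is new on the right, while H7-C7 and C6-S2 are gone. The step drawn here, read from left to right, is a sulfoxide syn elimination. One molecule on the left, two on the right. The left side is `C[S@@:2](=[O:8])[C:6]1(c2ccco2)CC[CH2:7]1`, a cyclobutane with a sulfoxide group and a furan ring on the same ring carbon. That carbon is C6: it is bonded to S2, to the furan carbon next to the furan oxygen, to C7 and to the other ring methylene neighbour. C7 is a ring methylene carbon, and H7 is one of its two hydrogens. S2 carries a methyl group and O8, the oxygen drawn with a double bond, and the drawing gives S2 a defined configuration. On the right, `C[S:2][OH:8]` is methanesulfenic acid: S2 keeps the methyl group and has a single bond to O8, and H7 passes from C7 to O8. The other product, `[CH:7]1=[C:6](c2ccco2)CC1`, is a cyclobutene. C7-C6 rises to a double bond inside the ring, with the furan ring on C6 and one hydrogen left on C7. The two levels differ in how the energy is computed, not in the structures: the geometries are those of B3LYP-D3(BJ)/def2-SVP; the energies are electronic, in the gas phase; a reaction energy is the difference between the separate, relaxed molecules of the two sides. The reaction energy of this step is 19.0 kcal/mol at M06-2X/def2-TZVP, 21.8 kcal/mol at ωB97M-V/def2-TZVP: a shift of +2.8 kcal/mol. Over 121 counted steps of this class, shifts run from +1.5 kcal/mol to +2.4 kcal/mol in eight cases of ten, with a median of +1.9 kcal/mol; this step, one of those counted, lies over that span. As to a further step of the class, add 1.9 kcal/mol to the value at M06-2X/def2-TZVP, and the result estimates that step's reaction energy at ωB97M-V/def2-TZVP, usually to within 0.5 kcal/mol (how far that span reaches from its median); it is the shift's spread that the margin measures: how near either level comes to the true value is another matter. Applied to this step, the rule turns 19.0 kcal/mol into 20.9 kcal/mol (plus 1.9 kcal/mol), where ωB97M-V/def2-TZVP gives 21.8 kcal/mol; the difference, 0.9 kcal/mol, is outside the margin; the rule aside, 2.8 kcal/mol separates the value at M06-2X/def2-TZVP from the value at ωB97M-V/def2-TZVP.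

How often such an estimate holds was counted on some computed cases of the class; for further cases it may hold less often.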